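`C[C@H:4]1[CH:1]=[C:5](F)[CH2:7][S:3]1(=O)=O>>C/[CH:4]=[CH:1]\[C:5](F)=[CH2:7].O=[S:3]=O`

`C[C@H:4]1[CH:1]=[C:5](c2ccc([N+](=O)[O-])cc2)[CH2:7][S:3]1(=O)=O>>C/[CH:4]=[CH:1]\[C:5](c1ccc([N+](=O)[O-])cc1)=[CH2:7].O=[S:3]=O`

As drawn, from left to right, either reaction is a cheletropic loss of sulfur dioxide from a 3-sulfolene to a diene.

The single change between the two structures is the group on C5: the fluoro member has a fluorine atom there, and the 4-nitrophenyl member has a benzene ring bearing a nitro group at the ring position opposite its link to C5. Everything else in the two starting molecules is the same. Each is a five-membered ring of four carbons and one sulfur. The sulfur, S3, carries two oxygens and is bonded to C4 and C7. C4 is a ring carbon with a methyl group and one hydrogen, and it is a stereocentre. C7 is a ring methylene. C1 and C5 are the two carbons of the ring double bond, with C1 joined to C4 and C5 joined to C7.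

In both members, two bonds break, C4-S3 and C7-S3, and no new bond forms between atoms that were apart. As the ring opens, C4-C1 rises to a double bond, C5-C7 rises to a double bond, and C1-C5 drops to a single bond. The changed group sits on C5, an atom with no bond to sulfur. C5 is next to C7, the carbon that parts from S3, and its own bonds to C1 and C7 change order. The products are sulfur dioxide, the same in both members, and an open-chain diene that carries the changed group on C5, a terminal methylene at C7 and the methyl group on C4.

A gap is called only where it is larger than 1.0 kcal/mol; both kinds of energy are computed on one set of geometries, optimised at B3LYP-D3(BJ)/def2-SVP, with the harmonic frequencies from there; a barrier means, for both members, the height above the reactant at its lowest located minimum; the level B3LYP-D3(BJ)/def2-SVP and the gas phase apply to every barrier here; a free energy here means 298.15 K and an ideal gas at 1 atm for every molecule.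

The barriers in electronic energy are 21.6 kcal/mol for the fluoro member and 24.1 kcal/mol for the 4-nitrophenyl member; the fluoro member's is the lower by 2.5 kcal/mol.

In free energy one finds a barrier of 18.7 kcal/mol for the fluoro member and of 21.0 kcal/mol for the 4-nitrophenyl member, a gap of 2.3 kcal/mol with the fluoro member as the lower.

From electronic energy to free energy the fluoro member's barrier moves by -2.9 kcal/mol and the 4-nitrophenyl member's by -3.1 kcal/mol; taken as the 4-nitrophenyl member's barrier less the fluoro member's, the gap is +2.5 kcal/mol in electronic energy and +2.3 kcal/mol in free energy, a move of 0.2 kcal/mol.

Among 397 counted pairs that 293 reactions of the class form, a barrier's move has a median size of 2.5 kcal/mol, a gap's move one of 0.4 kcal/mol, and eight of ten gaps move by no more than 1.2 kcal/mol; among the 225 pairs with a called gap in electronic energy the order is the same in free energy for 179, the other way round for none and too close to call for 46; the count takes in this pair too.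

As for a further pair of this class, the gap in electronic energy stands for the gap in free energy, give or take 1.2 kcal/mol in eight cases of ten; a barrier by itself moves by 2.5 kcal/mol in the median, at least twice as far as a gap (0.4 kcal/mol); these numbers are on the change of the kind of energy alone, not on how true the harmonic treatment is.

The gap of this pair moves by 0.2 kcal/mol, which lies within the 1.2 kcal/mol that covers eight cases of ten; the fluoro member has the lower barrier in electronic energy and in free energy alike: the order holds.

How often such an estimate holds was counted on some computed cases of the class; for further cases it may hold less often.

On the same geometries the more reliable ωB97M-V/def2-TZVP gives electronic barriers of 36.2 kcal/mol for the fluoro member and 37.9 kcal/mol for the 4-nitrophenyl member.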